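Read as drawn, `[CH2-:4]/[N+:1](C)=[CH:7]/[C:3](C)=O` carries its formal negative charge on the methylene end C4, which is joined to the positively charged N1. N1 bears a methyl group and is linked by a double bond to C7. C7 carries one hydrogen and the acetyl group, attached through its carbonyl carbon C3. In `[CH:2]#[C:6]COC` the triple bond joins C6 and C2: C2 is the terminal carbon with its hydrogen, and C6 bears the methoxymethyl group, whose ether oxygen stands one carbon away from C6.

The step as drawn is `C/[N+:1]([CH2-:4])=[CH:7]\[C:3](C)=O.COC[C:6]#[CH:2]>>COC[C:6]1=[CH:2][CH2:4][N:1](C)[C@H:7]1[C:3](C)=O`. The step drawn here, read from left to right, is a 1,3-dipolar cycloaddition of an azomethine ylide to an alkyne.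

The product `COC[C:6]1=[CH:2][CH2:4][N:1](C)[C@H:7]1[C:3](C)=O` is drawn with a five-membered ring that holds one nitrogen. Its ring runs from N1 through C4, C2, C6 and C7 and back to N1. The bonds that form are C7-C6 and C4-C2, so the carbon with the acetyl group joins the carbon with the methoxymethyl group, and the methylene end joins the terminal carbon. C6-C2 is drawn as a double bond in the product, and N1-C7 as a single bond. Both formal charges of the ylide are gone, and C7 is drawn with one defined configuration.

The drawing leaves open the energies along the path and the place of the transition state on it. For these we turn to the calculation, in which energies are given in electronic energy at B3LYP-D3(BJ)/def2-SVP in the gas phase and a barrier is counted from the complex of the two partners, unless something else is named. Throughout, bond orders are Wiberg bond orders in the IAO basis and charges are IAO charges.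

How far apart do C7 and C6, and C4 and C2, stand near the opening of the stretch in which the bonds change, and at what energy? Once 1% of the stretch of the path in which the bonds change lies behind, the electronic energy at B3LYP-D3(BJ)/def2-SVP in the gas phase has come to 3.2 kcal/mol above the complex of the two partners; C7-C6 measures 2.83 Å (bond order 0.05), C4-C2 measures 2.72 Å (0.07).

Where does the transition state lie on that stretch? The transition state comes at 30% of the stretch of the path in which the bonds change.

How high does it stand? The calculation gives a 6.9 kcal/mol barrier at B3LYP-D3(BJ)/def2-SVP in the gas phase, in electronic energy, above the complex of the two partners. Beside it stands an 8.7 kcal/mol barrier at ωB97M-V/def2-TZVP//B3LYP-D3(BJ)/def2-SVP in the gas phase, in electronic energy, above the complex of the two partners.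

And what is the position of the transition state on the measure of bond order? The two forming bonds have made 23% of their change in bond order at the transition state, on average: by that measure (under 40% early, over 60% late) it is early; where it lies on the way, in per cent of the stretch, is another measure. The path runs in one stage.

The same four atoms, C7 and C6, C4 and C2, come up once more at the next point. Once 50% of the stretch of the path in which the bonds change lies behind, the electronic energy at B3LYP-D3(BJ)/def2-SVP in the gas phase has come to 0.2 kcal/mol above the complex of the two partners; C7-C6 measures 2.36 Å (bond order 0.40), C4-C2 measures 1.93 Å (0.65).

The point at 50% of that stretch is not the path's end: its energy stands 62.4 kcal/mol above the minimum at the product end of the path. The step as a whole carries a reaction energy of -62.2 kcal/mol at B3LYP-D3(BJ)/def2-SVP in the gas phase, in electronic energy, between the minima at the two ends of the path.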